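`C[C@:2]12[C@@H](C(F)(F)F)[C@H]([N+](=O)[O-])[C@H:7]([CH:3]=[N:6]1)[N:5]=[N:1]2`

C2-N1 and N5-C7 are the two bonds that have to break in `C[C@:2]12[C@@H](C(F)(F)F)[C@H]([N+](=O)[O-])[C@H:7]([CH:3]=[N:6]1)[N:5]=[N:1]2>>C[C:2]1=[N:6][CH:3]=[CH:7][C@@H]([N+](=O)[O-])[C@@H]1C(F)(F)F.[N:5]#[N:1]`. The step drawn here, read from left to right, is a retro-Diels-Alder loss of dinitrogen from the bicyclic adduct of an azine and an alkene. No bond has to be made between atoms that are unconnected in the reactant: the other four changes are changes of bond order between atoms already joined. The reactant is a neutral bicycle with C2 and C7 as bridgeheads, linked by three bridges of two atoms each. In the first bridge, N1 and N5 share a double bond, with N1 attached to C2 and N5 attached to C7. In the second, C3 and N6 share a double bond, with N6 attached to C2 and C3 attached to C7. The third bridge consists of two saturated carbons, each bearing one hydrogen: the carbon attached to C2 carries a trifluoromethyl group, and the carbon attached to C7 carries a nitro group, drawn with a positive nitrogen and a negative oxygen. Beyond its three ring bonds, C2 bears a methyl group, while C7 and C3 each bear a hydrogen. At C2, C2-N1 breaks and C2-N6 rises to a double bond. At C7, N5-C7 breaks and C7-C3 rises to a double bond. Between these two sites, C3-N6 drops to a single bond. N1-N5 rises to a triple bond, and this pair of atoms departs as dinitrogen, `N#N`. The other product, `C[C:2]1=[N:6][CH:3]=[CH:7][C@@H]([N+](=O)[O-])[C@@H]1C(F)(F)F`, is a monocyclic six-membered ring with N6 as its one nitrogen, and its two double bonds lie in the four-atom chain of C2, N6, C3 and C7. The trifluoromethyl and nitro groups remain on their own ring carbons.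

B3LYP-D3(BJ)/def2-SVP for energies, geometries and harmonic frequencies alike, an ideal gas at 298.15 K and 1 atm; in this class one molecule passes through the saddle point, and barriers count from the reactant at its lowest located minimum. The Gibbs free energy of activation is the electronic barrier plus the changes in zero-point energy and thermal enthalpy, plus the entropy term, which is minus the temperature times the change in entropy. This reaction's barrier: 5.5 kcal/mol in electronic energy, 3.6 kcal/mol in free energy; the correction is -1.9 kcal/mol. By itself the entropy term is -0.4 kcal/mol: on one molecule's way to the saddle point, translation and nearly all rotation stay as they were. Over 214 counted reactions of the class: a median of -2.2 kcal/mol, -2.4 kcal/mol to -1.9 kcal/mol for four in five; here it lies at the upper end of that range. A margin of 0.3 kcal/mol around the electronic barrier less 2.2 kcal/mol took in at least four in five of these reactions: keep it for a further reaction. Here: 5.5 kcal/mol less 2.2 kcal/mol leaves 3.3 kcal/mol, against 3.6 kcal/mol computed: 0.3 kcal/mol apart, inside the margin.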